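`Cl[C:7]#[N+:4][N-:1]c1ccccc1.C[CH:2]=[CH2:3]>>C[C@H:2]1[C:7](Cl)=[N:4][N:1](c2ccccc2)[CH2:3]1`

`Cl[C:7]#[N+:4][N-:1]c1ccccc1.O=[N+]([O-])[CH:2]=[CH2:3]>>O=[N+]([O-])[C@H:2]1[C:7](Cl)=[N:4][N:1](c2ccccc2)[CH2:3]1`

One class holds both reactions shown: taken from left to right as drawn, either one is a 1,3-dipolar cycloaddition of a nitrile imine to an alkene.

One group is swapped between the two: the methyl member has a methyl group on C2 of the alkene, the nitro member a nitro group in that position. Each left-hand side holds two molecules. One is the nitrile imine, identical in both members: a chain of C7, N4 and N1, with chlorine on C7, phenyl on N1, a positive formal charge on N4 and a negative one on N1. The other is the alkene, with C2 doubly bonded to the methylene end C3. Each right-hand side holds one molecule, with a ring of five atoms: C2, C7, N4, N1 and C3. Two bonds form, the same ones in both members: C7-C2 and N1-C3. C2-C3 drops to a single bond. The carbon-nitrogen triple bond of the left-hand side is drawn as a double bond on the right-hand side, and the two formal charges are gone. No bond is drawn as broken. The swapped group is bonded directly to C2, an atom whose bonds change, on both sides. On the left-hand side it stands on the alkene carbon next to C3. On the right-hand side it stands on the ring carbon between C7 and C3.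

Either member's reaction energy is a difference between the separate, relaxed molecules of the two sides: right-hand side less left-hand side; the level B3LYP-D3(BJ)/def2-SVP and electronic energy are common to the four reaction energies; reaction energies are ranked with their signs, the more negative being the lower, and not ranked at 1.0 kcal/mol or less apart; reactants and products keep their gas-phase structures, and the solvent model is applied to these in a single-point calculation.

The methyl member's reaction energy in the gas phase amounts to -71.2 kcal/mol, the nitro member's to -69.2 kcal/mol; the two differ by 2.0 kcal/mol, with the methyl member the lower.

In a conductor-like polarizable continuum model of acetonitrile the methyl member shows a reaction energy of -72.0 kcal/mol, the nitro member one of -68.8 kcal/mol, so that the methyl member lies 3.2 kcal/mol lower.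

On paper, the nitro member's reaction forwards and the methyl member's backwards add up to an exchange, whose energy is the nitro member's reaction energy less the methyl member's.

Between the gas phase and the conductor-like model of acetonitrile the shifts in reaction energy are -0.8 kcal/mol for the methyl member, +0.4 kcal/mol for the nitro member; that takes the difference from +2.0 kcal/mol to +3.2 kcal/mol: a change of 1.2 kcal/mol.

The count for this class covers 149 pairs built from 178 reactions: this change of medium shifts a reaction energy by 1.1 kcal/mol and the difference within a pair by 0.8 kcal/mol, median sizes; in eight pairs out of ten the difference changes by at most 1.2 kcal/mol; for the 101 pairs that can be ranked in the gas phase, the ranking in the conductor-like model of acetonitrile is the same in 87, reversed in none and too close to call in 14; this pair is part of that count.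

Looking ahead to the next pair of this class, no correction is applied: the difference in the gas phase is taken over in the conductor-like model of acetonitrile, and eight times out of ten that misses by 1.2 kcal/mol or less; in 87 of the 101 ranked pairs the lower member stays the same; single reaction energies are shifted more, but less than twice as much: 1.1 kcal/mol against 0.8 kcal/mol in the median; the accuracy of the continuum model is not what these counts test.

Held against that rule, this pair's difference changes by 1.2 kcal/mol, within the rule's 1.2 kcal/mol; the ranking is the same both times: the methyl member lies lower in the gas phase and in the conductor-like model of acetonitrile.

How often such an estimate holds was counted on some computed cases of the class; for further cases it may hold less often.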